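Let us put the step on the board, `[CH3:4][OH:5].COC[C:1](c1ccc(C(F)(F)F)cc1)=[O:2]>>[CH2:4]=[O:5].COC[C@@H:1](c1ccc(C(F)(F)F)cc1)[OH:2]`, and name what has to change: the bonds H4-C1 and H5-O2 form, and the bonds H4-C4 and O5-H5 break. The step drawn here, read from left to right, is an uncatalysed transfer of two hydrogens from an alcohol to a carbonyl group. Reading across, H4 passes from C4 to C1, and H5 passes from O5 to O2. C4-O5 rises to a double bond, and C1-O2 drops to a single bond. C1 carries a benzene ring with a trifluoromethyl group at the para position, and it also carries a methoxymethyl arm.

The geometries come from B3LYP-D3(BJ)/def2-SVP: the saddle point and the minima on both sides are optimised there, and every other level we look at is a single point on those geometries. So we have three questions on the board. How high does the saddle point stand above the separated molecules? What is the reaction energy? And how far do these numbers differ from level to level?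

Unless something else is named, an energy here is an electronic energy at B3LYP-D3(BJ)/def2-SVP in the gas phase, and a barrier is counted from the separated molecules. For our step the calculation finds a 23.6 kcal/mol barrier in electronic energy above the separated molecules at B3LYP-D3(BJ)/def2-SVP in the gas phase. Beside it we write a 7.2 kcal/mol reaction energy in electronic energy between the separate, relaxed molecules of the two sides at B3LYP-D3(BJ)/def2-SVP in the gas phase.

Now we remove the dispersion term and stay on the same basis set. What do we write down then? The entry is a 28.5 kcal/mol barrier in electronic energy above the separated molecules at B3LYP/def2-SVP//B3LYP-D3(BJ)/def2-SVP in the gas phase. Its partner entry is a 7.2 kcal/mol reaction energy in electronic energy between the separate, relaxed molecules of the two sides at B3LYP/def2-SVP//B3LYP-D3(BJ)/def2-SVP in the gas phase. At B3LYP-D3(BJ)/def2-SVP, in electronic energy, the D3(BJ) dispersion term lowers the barrier, counted from the separated molecules, by 4.9 kcal/mol.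

Let us put the dispersion term back and change the basis set. This entry reads as a 27.5 kcal/mol barrier in electronic energy above the separated molecules at B3LYP-D3(BJ)/6-31G(d)//B3LYP-D3(BJ)/def2-SVP in the gas phase, and next to it stands an 8.4 kcal/mol reaction energy in electronic energy between the separate, relaxed molecules of the two sides at B3LYP-D3(BJ)/6-31G(d)//B3LYP-D3(BJ)/def2-SVP in the gas phase. For the shift, going from B3LYP-D3(BJ)/def2-SVP to B3LYP-D3(BJ)/6-31G(d)//B3LYP-D3(BJ)/def2-SVP, in electronic energy in the gas phase, raises the barrier, counted from the separated molecules, by 3.8 kcal/mol.

We stay on that basis set and remove the dispersion term once more. Here we note a 32.4 kcal/mol barrier in electronic energy above the separated molecules at B3LYP/6-31G(d)//B3LYP-D3(BJ)/def2-SVP in the gas phase, and then an 8.5 kcal/mol reaction energy in electronic energy between the separate, relaxed molecules of the two sides at B3LYP/6-31G(d)//B3LYP-D3(BJ)/def2-SVP in the gas phase. Going from B3LYP-D3(BJ)/def2-SVP to B3LYP/6-31G(d)//B3LYP-D3(BJ)/def2-SVP, in electronic energy in the gas phase, raises the barrier, counted from the separated molecules, by 8.7 kcal/mol.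

One more basis set remains, with the dispersion term on. We write a 28.6 kcal/mol barrier in electronic energy above the separated molecules at B3LYP-D3(BJ)/def2-TZVP//B3LYP-D3(BJ)/def2-SVP in the gas phase, together with a 7.9 kcal/mol reaction energy in electronic energy between the separate, relaxed molecules of the two sides at B3LYP-D3(BJ)/def2-TZVP//B3LYP-D3(BJ)/def2-SVP in the gas phase. Going from B3LYP-D3(BJ)/def2-SVP to B3LYP-D3(BJ)/def2-TZVP//B3LYP-D3(BJ)/def2-SVP, in electronic energy in the gas phase, raises the barrier, counted from the separated molecules, by 5.0 kcal/mol.

Finally, we keep that basis set and change the functional. The board now carries a 32.2 kcal/mol barrier in electronic energy above the separated molecules at ωB97M-V/def2-TZVP//B3LYP-D3(BJ)/def2-SVP in the gas phase, and under it a 5.9 kcal/mol reaction energy in electronic energy between the separate, relaxed molecules of the two sides at ωB97M-V/def2-TZVP//B3LYP-D3(BJ)/def2-SVP in the gas phase. Going from B3LYP-D3(BJ)/def2-SVP to ωB97M-V/def2-TZVP//B3LYP-D3(BJ)/def2-SVP, in electronic energy in the gas phase, raises the barrier, counted from the separated molecules, by 8.5 kcal/mol.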